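`C[C:3](C)=[S+:9][O-:1].O=C/[CH:8]=[CH:6]/c1ccco1`

The ring in which the bonds change has five atoms at the saddle point, C3, S9, O1, C8 and C6, and its members can be read off the reaction as drawn: `C[C:3](C)=[S+:9][O-:1].O=C/[CH:8]=[CH:6]/c1ccco1>>C[C:3]1(C)[S:9][O:1][C@@H:8](C=O)[C@@H:6]1c1ccco1`. As drawn, from left to right, this step is a 1,3-dipolar cycloaddition of a sulfine (a thiocarbonyl oxide) to an alkene. In `C[C:3](C)=[S+:9][O-:1]`, C3 carries two methyl groups and a double bond to S9, and S9 carries O1, which bears the negative charge. In `O=C/[CH:8]=[CH:6]/c1ccco1`, C8 carries the aldehyde group, C6 carries the furan ring, and C6-C8 is the double bond. Two bonds form, C3-C6 and O1-C8, while C3-S9 and C6-C8 each drop to a single bond. The transition state is endo, with the aldehyde carbonyl s-trans to the C6-C8 double bond.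

The saddle point and the minima on both sides were optimised at B3LYP-D3(BJ)/def2-SVP, and every other level named here is a single point on those geometries. How high is the barrier at each level, and how far does the number differ from one level to the next? What follows is electronic energy at B3LYP-D3(BJ)/def2-SVP in the gas phase wherever nothing else is named, with each barrier counted from the separated molecules.

The geometry's own level gives the step a 15.0 kcal/mol barrier in electronic energy above the separated molecules at B3LYP-D3(BJ)/def2-SVP in the gas phase. Three of the single points differ in basis set alone. The first of them returns a 17.1 kcal/mol barrier in electronic energy above the separated molecules at M06-2X/6-31G(d)//B3LYP-D3(BJ)/def2-SVP in the gas phase. The second returns a 19.0 kcal/mol barrier in electronic energy above the separated molecules at M06-2X/6-311+G(d,p)//B3LYP-D3(BJ)/def2-SVP in the gas phase. The third returns a 26.4 kcal/mol barrier in electronic energy above the separated molecules at M06-2X/def2-TZVP//B3LYP-D3(BJ)/def2-SVP in the gas phase. Two further single points stand on the same geometries. One of them yields a 24.3 kcal/mol barrier in electronic energy above the separated molecules at PBE0-D3(BJ)/def2-TZVP//B3LYP-D3(BJ)/def2-SVP in the gas phase. The other yields a 25.7 kcal/mol barrier in electronic energy above the separated molecules at ωB97M-V/def2-TZVP//B3LYP-D3(BJ)/def2-SVP in the gas phase.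

Now the other end of the step, the product `CC1(C)SO[C@@H](C=O)[C@@H]1c1ccco1`, taken through the levels in the same order. The geometry's own level assigns the step a reaction energy in electronic energy between the separate, relaxed molecules of the two sides at B3LYP-D3(BJ)/def2-SVP in the gas phase that comes to -27.1 kcal/mol. The first of the three basis sets brings a reaction energy in electronic energy between the separate, relaxed molecules of the two sides at M06-2X/6-31G(d)//B3LYP-D3(BJ)/def2-SVP in the gas phase that comes to -37.8 kcal/mol. The second brings a reaction energy in electronic energy between the separate, relaxed molecules of the two sides at M06-2X/6-311+G(d,p)//B3LYP-D3(BJ)/def2-SVP in the gas phase that comes to -33.7 kcal/mol. The third brings a reaction energy in electronic energy between the separate, relaxed molecules of the two sides at M06-2X/def2-TZVP//B3LYP-D3(BJ)/def2-SVP in the gas phase that comes to -22.3 kcal/mol. Next stands a reaction energy in electronic energy between the separate, relaxed molecules of the two sides at PBE0-D3(BJ)/def2-TZVP//B3LYP-D3(BJ)/def2-SVP in the gas phase that comes to -18.0 kcal/mol. The remaining single point carries a reaction energy in electronic energy between the separate, relaxed molecules of the two sides at ωB97M-V/def2-TZVP//B3LYP-D3(BJ)/def2-SVP in the gas phase that comes to -23.7 kcal/mol.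

What separates each barrier from the one at the geometry's own level? With the first basis set of the three, in electronic energy in the gas phase, the change from B3LYP-D3(BJ)/def2-SVP to M06-2X/6-31G(d)//B3LYP-D3(BJ)/def2-SVP raises the barrier, counted from the separated molecules, by 2.0 kcal/mol. With the second, in electronic energy in the gas phase, the change from B3LYP-D3(BJ)/def2-SVP to M06-2X/6-311+G(d,p)//B3LYP-D3(BJ)/def2-SVP raises the barrier, counted from the separated molecules, by 3.9 kcal/mol. With the third, in electronic energy in the gas phase, the change from B3LYP-D3(BJ)/def2-SVP to M06-2X/def2-TZVP//B3LYP-D3(BJ)/def2-SVP raises the barrier, counted from the separated molecules, by 11.4 kcal/mol. For the next single point, in electronic energy in the gas phase, the change from B3LYP-D3(BJ)/def2-SVP to PBE0-D3(BJ)/def2-TZVP//B3LYP-D3(BJ)/def2-SVP raises the barrier, counted from the separated molecules, by 9.3 kcal/mol. For the remaining one, in electronic energy in the gas phase, the change from B3LYP-D3(BJ)/def2-SVP to ωB97M-V/def2-TZVP//B3LYP-D3(BJ)/def2-SVP raises the barrier, counted from the separated molecules, by 10.6 kcal/mol.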